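How does this step run, going by its structures, and how far does its barrier depend on the kind of calculation behind it?

Begin at the drawing, where a ketone carbonyl and a primary alcohol stand at the two ends of one short chain: `C[C:8](C[CH2:3][OH:7])=[O:9]>>C[CH:8](C[CH:3]=[O:7])[OH:9]`. This step is classed by the bonds that change in it: a carbon-hydrogen bond forms, a hydrogen-oxygen bond forms, a carbon-hydrogen bond breaks, a hydrogen-oxygen bond breaks, a carbon-oxygen single bond becomes a double bond and a carbon-oxygen double bond becomes a single bond; the other members are steps that start from one molecule, taken from two public data sets and computed anew, that share this pattern. For the class it counts which bonds change and which of them share an atom, nothing else in the molecule; no member has more than 10 non-hydrogen atoms.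

Now the molecule itself. In the reactant, C8 is the carbonyl carbon: it carries O9 by a double bond, a methyl group and a methylene carbon. That one methylene carbon links C8 to C3. C3 carries O7, H3 and a second hydrogen, and O7 carries H7. Two hydrogens change partners in this step. H3 passes from C3 to C8: C3-H3 breaks and C8-H3 forms. H7 passes from O7 to O9: O7-H7 breaks and O9-H7 forms. C3-O7 rises to a double bond, and C8-O9 drops to a single bond. At the saddle point the reacting atoms form a ring of six atoms. The product is new at both ends of the chain: an aldehyde carbonyl at C3, and a secondary alcohol at C8, which now bears the former H3 and the hydroxyl group.

Barriers from the minimum at the reactant end of the path, in electronic energy, in the gas phase, on geometries optimised at B3LYP-D3(BJ)/def2-SVP. 57.7 kcal/mol at B3LYP/def2-SVP, 57.2 kcal/mol at B3LYP-D3(BJ)/def2-SVP: this step's barrier moves by -0.5 kcal/mol between the two. For that change the class's median is -0.5 kcal/mol over 80 steps computed alike; eight of ten lie between -1.2 kcal/mol and +0.1 kcal/mol; this step lies inside that span. The class's median move is small, -0.5 kcal/mol, so it is the allowance that counts; what carries over to a next step computed alike is the barrier at B3LYP/def2-SVP plus the class's median, with an allowance of 0.7 kcal/mol, as an estimate of the barrier at B3LYP-D3(BJ)/def2-SVP: of the steps counted, eight of ten or more bear that out. Left as it stands, this step's 57.7 kcal/mol at B3LYP/def2-SVP lies 0.5 kcal/mol from its barrier at B3LYP-D3(BJ)/def2-SVP; once the median is added the distance is 0.0 kcal/mol (the sum: 57.2 kcal/mol): within the allowance. The 80 steps counted include this step.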